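I start with what sits on the reacting atoms. One molecule is `C1C[C:6](=[CH2:7])[C:3]1=[CH2:1]`: a four-membered ring with two neighbouring ring carbons, C3 and C6, each carrying an exocyclic methylene group. C1 is the methylene end on C3. C7 is the methylene end on C6. Neither end carries anything but hydrogens. The other two ring carbons are plain methylene groups, and they hold no labels. The second molecule is `Fc1cccc([CH:2]=[O:8])c1`: an aldehyde. Its carbon C2 carries one hydrogen and a fluorophenyl ring, and O8 is double-bonded to C2. On that aryl ring, one ring carbon stands between the carbon bearing C2 and the carbon bearing fluorine. Of the four atoms that will get new bonds, C2 is the one that carries a ring.

Now I draw the whole change: `C1C[C:6](=[CH2:7])[C:3]1=[CH2:1].Fc1cccc([CH:2]=[O:8])c1>>Fc1cccc([C@@H:2]2[CH2:1][C:3]3=[C:6](CC3)[CH2:7][O:8]2)c1`. C1-C2 forms. C7-O8 forms. C3-C6 rises to a double bond, inside the four-membered ring. C1-C3 and C6-C7 drop to single bonds. C2-O8 drops to a single bond. I walk around the new ring of the product: C2, C1, C3, C6, C7, O8. That makes six atoms, and this ring shares C3-C6 with the four-membered ring. C2 is now a stereocentre, bearing the aryl ring, a hydrogen, C1 and O8.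

Where is the fork, then? Both paths make these same two bonds, and both reach `Fc1cccc([C@@H]2CC3=C(CC3)CO2)c1`. At both transition states the reacting atoms form a ring of six atoms. I can tell the two paths apart by name alone: one is exo, the other endo.

What would one expect from the structures alone? The forecaster pictured the endo approach pushing the aryl ring into the region above the small ring. It expected some repulsion from the ring hydrogens there. The forecaster thought that weak attractive contacts with the diene framework would pull toward the endo geometry. The forecaster judged that the repulsion would slightly outweigh those contacts. The forecaster expected that the exo path would have the lower barrier, and that the two barriers would lie close together.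

Unless something else is named, an energy here is an electronic energy at ωB97M-V/def2-TZVP on geometries from B3LYP-D3(BJ)/def2-SVP in the gas phase and a barrier is counted from the separated molecules. On the ordering of the two barriers, the blind forecast that the exo path would have the lower barrier does not hold: the barrier in electronic energy above the separated molecules at ωB97M-V/def2-TZVP//B3LYP-D3(BJ)/def2-SVP in the gas phase on the endo path, 23.9 kcal/mol, is lower than that on the exo path, 26.5 kcal/mol. The blind forecast of 0.8 kcal/mol for the gap by which the exo path would lie below the other, both barriers taken in electronic energy above the separated molecules at ωB97M-V/def2-TZVP//B3LYP-D3(BJ)/def2-SVP in the gas phase, came out 3.4 kcal/mol too large.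

I fix the comparison now and move on. The barrier in electronic energy above the separated molecules at ωB97M-V/def2-TZVP//B3LYP-D3(BJ)/def2-SVP in the gas phase of the exo path lies 2.6 kcal/mol above that of the endo path, and the endo path is favoured over the exo path, of the paths computed.

Next, the product side. Both paths arrive at one and the same structure. The reaction energy in electronic energy between the separate, relaxed molecules of the two sides at ωB97M-V/def2-TZVP//B3LYP-D3(BJ)/def2-SVP in the gas phase on the endo path, -20.9 kcal/mol, and that on the exo path, -20.9 kcal/mol, are about the same.

I turn to the two transition states themselves. Charges are IAO charges and bond orders are Wiberg bond orders in the IAO basis, at B3LYP-D3(BJ)/def2-SVP. The transition state is central in both paths. I take the two new bonds on the exo path: C1-C2 and C7-O8 are about equally far along at the exo transition state. Then I set the paths beside each other. The two paths are about the same in the share of its change in bond order that C1-C2 has made, the share of its change in bond order that C7-O8 has made, the charge on C1, the charge on C7 and the charge on C2, all at the transition state.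

That leaves O8, the atom that bonds to C7. The charge on O8 at the endo transition state, -0.46 e, is more negative than that at the exo transition state, -0.43 e.

One check remains for me: the two barriers at the level that supplied the geometries. The barrier in electronic energy above the separated molecules at B3LYP-D3(BJ)/def2-SVP in the gas phase on the exo path, 21.5 kcal/mol, is higher than that on the endo path, 19.0 kcal/mol.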